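The ring of atoms in which the bonds change belongs to the saddle point of `C[C:4](C)([CH:1]=O)[CH:5]=[C:6]=O>>C[C:4](C)=[CH:5][C:6](=O)[CH:1]=O`: four atoms, C1, C4, C5 and C6. A carbon-carbon bond forms, a carbon-carbon bond breaks, a carbon-carbon single bond becomes a double bond and a carbon-carbon double bond becomes a single bond: this step and the other members of its class, steps that start from one molecule, taken from two public data sets and computed anew, share this pattern of bonds. For the class it counts which bonds change and which of them share an atom, nothing else in the molecule; no member has more than 10 non-hydrogen atoms. The reactant is an open-chain ketene, and its ketene group is the unit of C5, C6 and one oxygen. C6 carries that oxygen through a double bond and is joined to C5 by a second double bond. C5 bears one hydrogen and is linked by a single bond to C4. C4 is a quaternary carbon with four carbon neighbours: two methyl groups, C5 and C1. C1 is the carbon of a formyl group, with its own hydrogen and a double bond to oxygen. C1 and C6 share no bond in the reactant; C4 and C5 stand between them in the chain. In the step, the new bond C6-C1 forms and C4-C1 breaks, so the formyl group ends on C6. C4-C5 rises to a double bond and C6-C5 drops to a single bond. In the product, C6 is a ketone carbon bonded directly to the formyl carbon C1, and C4, with its two methyl groups, is an alkene carbon. Measured from the minimum at the reactant end of the path, the two barriers share one level, B3LYP-D3(BJ)/def2-SVP in the gas phase, which also gave geometries and harmonic frequencies; in this class one molecule passes through the saddle point. To the electronic barrier is added the change in zero-point energy, the energy that a molecule's vibrations keep even at absolute zero. For this step the calculation gives 64.1 kcal/mol in electronic energy and 61.7 kcal/mol with zero-point energy: its correction is -2.4 kcal/mol. Over 812 counted steps of the class: a median correction of -2.6 kcal/mol, -3.5 kcal/mol to -1.4 kcal/mol for four in five; this step's correction lies inside that range. An estimate for a further step of the class: its electronic barrier with 2.6 kcal/mol taken off, give or take 1.2 kcal/mol; at least four counted steps in five bear that out. What the median correction gives here, 61.5 kcal/mol, misses the computed 61.7 kcal/mol by 0.2 kcal/mol: inside the margin.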